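`O=c1o[cH:5][c:3](C(F)(F)F)[cH:1][cH:4]1.Br[C:6]#[CH:8]>>O=C1O[C@@H:5]2[C:3](C(F)(F)F)=[CH:1][C@H:4]1[C:6](Br)=[CH:8]2`

`O=c1o[cH:5][c:3](-c2ccccc2)[cH:1][cH:4]1.Br[C:6]#[CH:8]>>O=C1O[C@@H:5]2[C:3](c3ccccc3)=[CH:1][C@H:4]1[C:6](Br)=[CH:8]2`

The pair shown is made of two reactions of a single class: from left to right as drawn, a Diels-Alder reaction of a 2-pyrone with an alkyne each time.

The trifluoromethyl member and the phenyl member share one alkyne on the left-hand side, with bromine on C6 and hydrogen on C8. Beside it stands in each case a pyrone, a six-membered ring of five carbons and one oxygen, with a carbonyl group on a carbon next to that oxygen. The right-hand side of each member holds one bicyclic molecule. Two bonds are new there: C4-C6 forms and C5-C8 forms. As drawn, no bond is gone entirely. C1-C3 rises to a double bond, C3-C5 drops to a single bond, and C4-C1 drops to a single bond. C6-C8 drops from the triple bond of the alkyne to a double bond. C4 and C5 are the bridgeheads of the product, linked by three bridges: C1 and C3, C6 and C8, and the carbonyl carbon with the ring oxygen.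

The one changed group stands on C3: a trifluoromethyl group in the trifluoromethyl member, a phenyl group in the phenyl member. On the left-hand side, C3 is a ring atom between C1 and C5, and both of its ring bonds change. C3 takes no new bond itself. It stands next to C5, one end of C5-C8, and two bonds from C4 by way of C1. On the right-hand side, the group stands on a carbon of the C1-C3 double bond, next to the bridgehead C5.

At neither level is a structure relaxed again: reactants and products stand as optimised at B3LYP-D3(BJ)/def2-SVP; the four reaction energies are electronic energies, computed for the gas phase; one definition serves both members: right-hand side less left-hand side, taken between the separate, relaxed molecules of the two sides; two reaction energies within 1.0 kcal/mol of each other are too close to call; otherwise the more negative one is named as the lower. The trifluoromethyl member's reaction energy at B3LYP-D3(BJ)/def2-SVP amounts to -43.9 kcal/mol, the phenyl member's to -45.2 kcal/mol; the phenyl member's reaction energy is the lower of the two, by 1.3 kcal/mol. At B3LYP-D3(BJ)/def2-TZVP the trifluoromethyl member shows a reaction energy of -37.9 kcal/mol, the phenyl member one of -39.5 kcal/mol; the difference comes to 1.6 kcal/mol, and the lower value belongs to the phenyl member. Subtracting the trifluoromethyl member's reaction energy from the phenyl member's gives the energy of a formal exchange: the phenyl member's reaction forwards, the trifluoromethyl member's backwards. The trifluoromethyl member's reaction energy shifts by +6.0 kcal/mol between B3LYP-D3(BJ)/def2-SVP and B3LYP-D3(BJ)/def2-TZVP; the phenyl member's shifts by +5.7 kcal/mol; the difference between the two changes by 0.3 kcal/mol, from -1.3 kcal/mol to -1.6 kcal/mol. The count for this class covers 533 pairs built from 315 reactions: 0.5 kcal/mol is the median size of a difference's change, 7.0 kcal/mol that of a reaction energy's shift; in eight pairs out of ten the change is 1.0 kcal/mol or less; 414 pairs can be ranked at B3LYP-D3(BJ)/def2-SVP, and at B3LYP-D3(BJ)/def2-TZVP the ranking is unchanged in 377, reversed in none and lost, as too close, in 37; that count includes this pair. On a further pair from this class, the difference at B3LYP-D3(BJ)/def2-SVP is kept as the estimate at B3LYP-D3(BJ)/def2-TZVP, with 1.0 kcal/mol either way covering eight cases out of ten; the lower member stays the lower in 377 of 414 pairs that can be ranked; one reaction energy alone shifts by 7.0 kcal/mol in the median, at least double the 0.5 kcal/mol of a difference; the accuracy of either level is not what these counts test. Held against that rule, this pair's difference changes by 0.3 kcal/mol, within the rule's 1.0 kcal/mol; at B3LYP-D3(BJ)/def2-SVP as at B3LYP-D3(BJ)/def2-TZVP, the lower reaction energy belongs to the phenyl member.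

How often such an estimate holds was counted on some computed cases of the class; for further cases it may hold less often.

On the same geometries the more reliable ωB97M-V/def2-TZVP gives reaction energies of -45.5 kcal/mol for the trifluoromethyl member and -47.0 kcal/mol for the phenyl member.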